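`[CuH:1]<-1(<-[C]2N(C=CN2c2c(cccc2C)C)c2c(cccc2C)C)<-[CH2:3]=[CH:4]1[C@H](C#N)OC(C)=O`

Next to the metal Cu1 sit the hydride H1, the alkene C3-C4 held side-on, and a ring carbon that carries no hydrogen. The step, from the copper hydride alkene complex to the copper alkyl, reads: `[CuH:1]<-1(<-[C]2N(C=CN2c2c(cccc2C)C)c2c(cccc2C)C)<-[CH2:3]=[CH:4]1[C@H](C#N)OC(C)=O>>[Cu:1](<-[C]1N(C=CN1c1c(C)cccc1C)c1c(cccc1C)C)[CH2:3][CH2:4][C@@H](OC(=O)C)C#N`

In kind, the step is an insertion of an alkene into a copper-hydrogen bond that leaves copper on the end carbon. At the start Cu1 bears a dixylyl imidazolylidene carbene. Its five-membered ring has a nitrogen on each side of the carbon bound to Cu1, and an aryl ring sits on each of those nitrogens. The alkene is the other partner. C3 is its end carbon and carries only hydrogens besides C4, while C4 carries a stereogenic carbon that bears a nitrile group and an acetate group. By the drawing, C4-H1 forms while Cu1-H1 and Cu1-C4 break. The bond between Cu1 and C3 stays in place throughout, and so does the bond from Cu1 to the carbene.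

Both geometries and energies were obtained with the neural network potential OrbMol v2; the potential was trained to reproduce ωB97M-V/def2-TZVPD, and geometries and energies carry a correction from a small network, which learned at that level from related steps but from none that leave copper on the end carbon. Three questions remain open. Which way round does the copper hydride add across the alkene? The direction of addition was set by the drawing and not chosen by the calculation, and the direction that puts Cu1 on C4 is not covered here. Does the hydride have another site to attack in this molecule, such as the nitrile or the acetate? Whether the hydride would take another group of the molecule first was not examined. Which spin state do the calculated structures take? All three points were computed as singlets.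

Now take the shape, beginning with the hydrogen in transit. Cu1-H1 is 1.56 Å in the starting form and 1.62 Å at the top of the barrier. On the receiving carbon, C4-H1 stands at 1.60 Å at the top of the barrier. Next come the bonds around C4. Cu1-C4 moves from 2.00 Å in the starting form to 2.02 Å at the top of the barrier. C4-C3 goes from 1.39 Å in the starting form to 1.44 Å at the top of the barrier. In the final form the drawing gives Cu1-C3, C3-C4 and C4-H1, with the carbene still on Cu1. No bond lengths are given for the end, as too few were checked.

Last come the energies. The measure is gas-phase electronic energy, from the first minimum. The path from the starting form to the final form crosses a 12.0 kcal/mol barrier. The path began from a single initial conformer. The end lies 27.4 kcal/mol below the start. The copper alkyl then faces a return barrier of 39.4 kcal/mol. One caution belongs to all these figures: electronic energies include no zero-point energy, and a hydrogen moves in this step.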